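Notes to self on the fragmentation `C=[CH:7][O:9][NH:5][CH2:6]O>>[H]/[O+]=[CH:6]\[NH:5][O-:9].C=[CH2:7]`. Start with what is drawn. The reactant `C=[CH:7][O:9][NH:5][CH2:6]O` is a chain: a vinyl group whose inner carbon C7 is bonded to O9, O9 is bonded to N5, and N5 is bonded to C6. C6 carries a hydroxyl group and the hydrogen H6. N5 keeps its own hydrogen on both sides of the arrow. The products are `C=C` and `[H]/[O+]=[CH:6]\[NH:5][O-:9]`, the latter drawn with a positive formal charge on the hydroxyl oxygen and a negative one on O9.

The bond list is short. C7-H6 forms. C7-O9 breaks. C6-H6 breaks. H6 therefore moves from one carbon to the other while the vinyl group leaves its oxygen.

What would one expect with the structures alone? The forecaster reasoned that H6 has to bridge two carbons kept apart by N5 and O9, and it reasoned that such an awkward transfer should cost a lot. The forecaster argued that the charge-separated product should make the step costly in energy, so the transition state was expected to be late. The forecaster thought the link from C7 to O9 was the weakest (a mistake, as N5-O9 is weaker) and should stretch at the outset, and it thought that C7 would pull H6 over only afterwards. From that the forecaster inferred that C6-H6 would loosen before C7-H6 is made. The forecaster pictured a path through one transition state that would run in two stages, cleavage and then hydrogen transfer.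

Now the path itself. Conventions once, for later reference: energies are given in electronic energy at B3LYP-D3(BJ)/def2-SVP in the gas phase, unless something else is named, and a barrier is counted from the minimum at the reactant end of the path; the bond orders are of Wiberg's kind, in the IAO basis.

At the reactant end the thing to look at is how close H6 stands to C7 and what the three bonds look like there: at 1% of the stretch of the path in which the bonds change the electronic energy at B3LYP-D3(BJ)/def2-SVP in the gas phase is 22.2 kcal/mol above the minimum at the reactant end of the path, with C7-H6 at 2.01 Å (bond order 0.04), C7-O9 at 1.42 Å (0.99), C6-H6 at 1.11 Å (0.90).

Next question: where is the top? In the calculation the transition state comes at 48% of the stretch of the path in which the bonds change. On that location, the blind forecast that the transition state would be late does not hold: judged by how far the bond changes have come, the transition state is central.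

How do the three bonds share the stretch? C6-H6 reaches half of its change at 42% of the stretch of the path in which the bonds change, and C7-H6 reaches half of its change at 42% of that stretch. For the carbon-oxygen bond, C7-O9 reaches half of its change at 50% of that stretch. At the saddle point itself C7-H6 is further along than C7-O9 at the transition state. The forecast that C7-O9 would give way before C7 pulled H6 over does not hold. As to the sequence of the two bonds to H6, the blind forecast that C6-H6 would change before C7-H6 along the path stays open: the calculation does not settle it. The forecast that the path would run in two stages does not hold: the path has a single stage.

Then the product end, where the questions are whether the former H6 sits on C7 and how far O9 stands from C7: at 99% of the stretch of the path in which the bonds change the electronic energy at B3LYP-D3(BJ)/def2-SVP in the gas phase is 39.4 kcal/mol above the minimum at the reactant end of the path, with C7-H6 at 1.09 Å (bond order 0.92), C7-O9 at 2.22 Å (0.10), C6-H6 at 2.02 Å (0.04).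

Last, the height of the top. The path's own level gives a barrier in electronic energy above the minimum at the reactant end of the path at B3LYP-D3(BJ)/def2-SVP in the gas phase that comes to 62.4 kcal/mol. A single point on the same geometry yields a barrier in electronic energy above the minimum at the reactant end of the path at ωB97M-V/def2-TZVP//B3LYP-D3(BJ)/def2-SVP in the gas phase that comes to 70.0 kcal/mol. For the height, the blind forecast of 50.0 kcal/mol for the barrier in electronic energy above the minimum at the reactant end of the path at B3LYP-D3(BJ)/def2-SVP in the gas phase was 12.4 kcal/mol too low.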